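Let us look at what sits around the reacting atoms in `C[C:6](=[O:4])[C@H:2](C(F)F)[SiH:3](C)C>>C/[C:6]([O:4][SiH:3](C)C)=[CH:2]/C(F)F`. C2 carries a hydrogen, a difluoromethyl group and the silyl group. Si3 in that silyl group carries a hydrogen and two methyl groups. Next to C2 stands C6, which bears a methyl group and is double-bonded to O4.

As drawn, from left to right, this step is a 1,3-shift of a silyl group from carbon to oxygen.

Reading the two sides against each other on the board, we see that the Si3-O4 bond forms and the Si3-C2 bond breaks. C2-C6 rises to a double bond, and C6-O4 drops to a single bond.

What might we make of this before any calculation? The forecaster pictured a concerted shift with silicon becoming pentacoordinate under attack by O4. The forecaster reasoned that the inductive pull of the difluoromethyl group should stabilise negative charge on C2 as silicon departs. The forecaster thought that a silicon with one hydrogen and two methyl groups could expand its coordination with ease. The forecaster expected the fluorinated carbon to ease the barrier. For the overall energy, the forecaster reasoned that a silicon-oxygen bond should be considerably stronger than a silicon-carbon bond. The forecaster expected conjugation with the oxygen lone pair to help the new carbon-carbon double bond. The forecaster judged that losing the carbonyl double bond would cost something, and that the net should be clearly downhill.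

Now we need a convention for the energies: unless something else is named, an energy here is an electronic energy at ωB97M-V/def2-TZVP on geometries from B3LYP-D3(BJ)/def2-SVP in the gas phase, and a barrier is counted from the reactant at its lowest located minimum.

How high is the climb? The calculation arrives at a 34.3 kcal/mol barrier in electronic energy above the reactant at its lowest located minimum at ωB97M-V/def2-TZVP//B3LYP-D3(BJ)/def2-SVP in the gas phase.

The blind forecast of 28.0 kcal/mol for the barrier in electronic energy above the reactant at its lowest located minimum at ωB97M-V/def2-TZVP//B3LYP-D3(BJ)/def2-SVP in the gas phase was 6.3 kcal/mol too low.

Let us hold the structures still and change the method: on the geometries optimised at B3LYP-D3(BJ)/def2-SVP, the saddle point's and those of the minima on both sides, the barrier in electronic energy above the reactant at its lowest located minimum in the gas phase comes to 37.8 kcal/mol at B3LYP-D3(BJ)/def2-SVP, 35.7 kcal/mol at B3LYP-D3(BJ)/def2-TZVP, 37.0 kcal/mol at PBE0-D3(BJ)/def2-SVP, 39.8 kcal/mol at ωB97X-D/6-311+G(d,p) and 34.3 kcal/mol at ωB97M-V/def2-TZVP.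

We can go along that row one entry at a time. Set against B3LYP-D3(BJ)/def2-SVP, B3LYP-D3(BJ)/def2-TZVP//B3LYP-D3(BJ)/def2-SVP lowers the barrier, counted from the reactant at its lowest located minimum, by 2.1 kcal/mol, both in electronic energy in the gas phase. Next, set against B3LYP-D3(BJ)/def2-SVP, PBE0-D3(BJ)/def2-SVP//B3LYP-D3(BJ)/def2-SVP moves the barrier, counted from the reactant at its lowest located minimum, by 0.8 kcal/mol, which counts as about the same, both in electronic energy in the gas phase. Finally, set against B3LYP-D3(BJ)/def2-SVP, ωB97X-D/6-311+G(d,p)//B3LYP-D3(BJ)/def2-SVP raises the barrier, counted from the reactant at its lowest located minimum, by 2.0 kcal/mol, both in electronic energy in the gas phase.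

Last among the variations come the continuum models, two for each of two media. Going from the gas phase to a conductor-like polarizable continuum model of acetonitrile at B3LYP-D3(BJ)/def2-SVP, in electronic energy, moves the barrier, counted from the reactant at its lowest located minimum, by 0.5 kcal/mol, which counts as about the same. With the second model of that medium, going from the gas phase to the SMD (solvation model based on density) continuum model of acetonitrile at B3LYP-D3(BJ)/def2-SVP, in electronic energy, moves the barrier, counted from the reactant at its lowest located minimum, by 0.1 kcal/mol, which counts as about the same. We turn to the other medium. Going from the gas phase to a conductor-like polarizable continuum model of toluene at B3LYP-D3(BJ)/def2-SVP, in electronic energy, moves the barrier, counted from the reactant at its lowest located minimum, by 0.2 kcal/mol, which counts as about the same. With its second model, going from the gas phase to the SMD (solvation model based on density) continuum model of toluene at B3LYP-D3(BJ)/def2-SVP, in electronic energy, moves the barrier, counted from the reactant at its lowest located minimum, by 0.1 kcal/mol, which counts as about the same.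

Where does the step lead?

The path has a reaction energy of -6.9 kcal/mol in electronic energy between the minima at the two ends of the path at B3LYP-D3(BJ)/def2-SVP in the gas phase.

It also has a reaction energy of -8.9 kcal/mol in electronic energy between the minima at the two ends of the path at ωB97M-V/def2-TZVP//B3LYP-D3(BJ)/def2-SVP in the gas phase.

The step shows a reaction energy of -8.9 kcal/mol in electronic energy between the separate, relaxed molecules of the two sides at ωB97M-V/def2-TZVP//B3LYP-D3(BJ)/def2-SVP in the gas phase.

The blind forecast of -14.0 kcal/mol for the reaction energy in electronic energy between the separate, relaxed molecules of the two sides at ωB97M-V/def2-TZVP//B3LYP-D3(BJ)/def2-SVP in the gas phase was 5.1 kcal/mol too low.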